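We begin at the drawing and read it from the far end of the aryl group inward: `[Pd+:5]<-1<-2(<-[CH:3](C#N)=[CH2:2]1)(<-[P:1](CC[P:4]2(C)C)(C)C)[c:6]1cc2[C@@H](NC(=O)C)[C@H](O)C(C)(C)Oc2cc1>>[Pd+:5]<-1<-2<-3([C@@H:3]([CH2:2][c:6]14cc1[C@@H](NC(C)=O)[C@H](O)C(C)(C)Oc1c[cH]42)C#N)<-[P:1](C)(CC[P:4]3(C)C)C`
Two methyl groups sit on the carbon bonded to the ring oxygen; from there we walk past the carbon bearing the hydroxyl group and the carbon bearing the acetylamino group, round the six-membered oxygen ring and into the fused benzene ring, and we arrive at C6, the ring carbon bonded to Pd5.
The step is the shift of an aryl carbon from cationic palladium to a bound alkene.
Pd5 also holds C3, which bears the cyano group, together with its neighbour C2, a methylene carbon, and it holds P1 and P4, each bearing two methyl groups.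
The ligands on Pd5 at the start include bis(dimethylphosphino)ethane.
Behind both geometries and energies stands a neural network potential named OrbMol v2.
The drawing still leaves us some questions, and we take them in turn.
Which atoms change partners? As drawn, C6-C2 forms, Pd5-C2 breaks and Pd5-C6 loosens, while C3-C2 goes from double to single and Pd5-C3 from dative to single.
What stands across the metal from what? At the start C6 stands across Pd5 from P4, at the end C3 from P1, and no rearranged form was calculated.
Must the alkene turn before the ring can move? The alkene starts near the plane of the other ligands, so no turn from an upright form is in the barrier.
Where does the ring end up? The ring that moved stays on Pd5 at the end, side-on through C6 and its neighbour.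
What charge do we carry, and is anything paired with it? The complex is a singly charged cation, treated without a counterion.
This is a single step of the cycle, from a complex treated as formed.
Now we follow the shape through the three points, starting with the new carbon-carbon bond.
C6-C2 runs from 2.68 Å through 2.09 Å at the top to 1.52 Å.
Next we look at the metal and the two carbons it trades.
Pd5-C6 is 2.07 Å at the outset and 2.13 Å at the top.
Pd5-C2 is 2.31 Å at the top, against 2.34 Å at the outset and 2.77 Å at the finish.
Then we turn to the alkene carbons.
C3-C2 is 1.42 Å at the top, against 1.36 Å at the outset and 1.54 Å at the finish.
Pd5-C3 is 2.15 Å at the top and 2.09 Å at the finish.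
The phosphorus atoms come after that.
At the outset Pd5-P4 is 2.36 Å, at the top 2.30 Å, at the finish 2.23 Å.
At the top Pd5-P1 is 2.30 Å; it is 2.26 Å at the outset and 2.36 Å at the finish.
One angle at the metal completes the picture.
The angle C6-Pd5-C3 moves from 106° at the outset to 93° at the top.
OrbMol v2 imitates ωB97M-V/def2-TZVPD, and a small network trained at that level on like steps corrected the electronic energies.
We turn to the energies now.
The zero is the starting minimum, with gas-phase electronic energy, if nothing else is said.
On the whiteboard we write a climb of 4.0 kcal/mol in electronic energy to the saddle point.
The barrier is that of one starting conformer.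
Beside it we put 4.9 kcal/mol as the free energy of activation at 298 K and one atmosphere (low modes after Grimme).
The correction enters the electronic energy only, and the thermal terms are the potential's own.
Counted from the start, the final form is 30.8 kcal/mol lower in electronic energy, and the free energy of the step at 298 K comes to -29.0 kcal/mol.
Last, we add a barrier of 34.8 kcal/mol in electronic energy for the way back.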